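Look first at what sits on the reacting atoms in `CS[C:6](=[S:4])[O:8][C@H:9](C(F)(F)F)[CH2:5]C(C)=O>>CS[C:6]([SH:4])=[O:8].CC(=O)/[CH:5]=[CH:9]/C(F)(F)F`. C9 carries the trifluoromethyl group and the oxygen O8. Its neighbour C5 carries H5 and the acetyl group. O8 is bonded to C6, which holds S4 by a double bond and also bears a methylthio group.

What must change? The H5-S4 bond forms, while H5-C5 and C9-O8 break. C5-C9 rises to a double bond, O8-C6 rises to a double bond, and C6-S4 drops to a single bond. At the transition state the reacting atoms form a ring of six atoms. As drawn, from left to right, this step is a Chugaev elimination.

What would you expect before any calculation? The forecaster reasoned that H5 would be acidic beside the ketone carbonyl, which should ease its transfer to S4. It expected the trifluoromethyl group on C9 to raise the barrier, since C9 should take on partial positive character as C9-O8 breaks. The forecaster judged that the two effects would partly cancel. The forecaster thought that swapping the carbon-sulfur double bond for a carbon-oxygen one and forming a conjugated enone would be favourable. It reasoned that two sigma bonds would still break against one sigma and one pi bond formed, so the step should end uphill in electronic energy.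

So how high is the saddle point? To keep the terms fixed, unless the sentence names something else, read every energy as electronic energy at ωB97M-V/def2-TZVP on geometries from B3LYP-D3(BJ)/def2-SVP in the gas phase and every barrier as measured from the reactant at its lowest located minimum. The calculation gives a barrier of 41.6 kcal/mol above the reactant at its lowest located minimum, in electronic energy at ωB97M-V/def2-TZVP//B3LYP-D3(BJ)/def2-SVP in the gas phase. The blind forecast of 33.0 kcal/mol for the barrier in electronic energy above the reactant at its lowest located minimum at ωB97M-V/def2-TZVP//B3LYP-D3(BJ)/def2-SVP in the gas phase turned out 8.6 kcal/mol too low.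

Where do you start the count? The path has a reactant end of its own, and from there you read a barrier of 41.6 kcal/mol above the minimum at the reactant end of the path, in electronic energy at ωB97M-V/def2-TZVP//B3LYP-D3(BJ)/def2-SVP in the gas phase.

What happens when you change the method and keep the structures? On the geometries optimised at B3LYP-D3(BJ)/def2-SVP, the saddle point's and those of the minima on both sides, the barrier in electronic energy above the reactant at its lowest located minimum in the gas phase comes to 35.0 kcal/mol at B3LYP-D3(BJ)/def2-SVP, 35.6 kcal/mol at B3LYP-D3(BJ)/6-31G(d), 42.2 kcal/mol at M06-2X/6-311+G(d,p), 36.0 kcal/mol at PBE0-D3(BJ)/def2-TZVP and 41.6 kcal/mol at ωB97M-V/def2-TZVP. Now compare each with the level that produced the geometries. First, in electronic energy in the gas phase, the change from B3LYP-D3(BJ)/def2-SVP to B3LYP-D3(BJ)/6-31G(d)//B3LYP-D3(BJ)/def2-SVP moves the barrier, counted from the reactant at its lowest located minimum, by 0.6 kcal/mol: the two values count as about the same. Second, in electronic energy in the gas phase, the change from B3LYP-D3(BJ)/def2-SVP to PBE0-D3(BJ)/def2-TZVP//B3LYP-D3(BJ)/def2-SVP moves the barrier, counted from the reactant at its lowest located minimum, by 1.0 kcal/mol: the two values count as about the same. Third, in electronic energy in the gas phase, the change from B3LYP-D3(BJ)/def2-SVP to M06-2X/6-311+G(d,p)//B3LYP-D3(BJ)/def2-SVP raises the barrier, counted from the reactant at its lowest located minimum, by 7.2 kcal/mol.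

Where does the step lead? The path ends with a 5.7 kcal/mol reaction energy between the minima at the two ends of the path, in electronic energy at ωB97M-V/def2-TZVP//B3LYP-D3(BJ)/def2-SVP in the gas phase. The geometry level gives a 3.7 kcal/mol reaction energy between the minima at the two ends of the path, in electronic energy at B3LYP-D3(BJ)/def2-SVP in the gas phase. The products, once apart, show an 11.3 kcal/mol reaction energy between the separate, relaxed molecules of the two sides, in electronic energy at ωB97M-V/def2-TZVP//B3LYP-D3(BJ)/def2-SVP in the gas phase. The blind forecast of 4.0 kcal/mol for the reaction energy in electronic energy between the separate, relaxed molecules of the two sides at ωB97M-V/def2-TZVP//B3LYP-D3(BJ)/def2-SVP in the gas phase turned out 7.3 kcal/mol too low.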